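Let us put on the board what we have to account for: `C[CH2:4][OH:9].CC[C:3](C(F)F)=[O:8]>>C[CH:4]=[O:9].CC[C@H:3](C(F)F)[OH:8]`. Two bonds form, H4-C3 and H9-O8, and two break, H4-C4 and O9-H9. H4 travels from C4 to C3, and H9 travels from O9 to O8. C4-O9 rises to a double bond, and C3-O8 drops to a single bond. As drawn, from left to right, this step is an uncatalysed transfer of two hydrogens from an alcohol to a carbonyl group.

How high is the barrier of this step? And when we say "the barrier", which number do we mean: which kind of energy, counted from where?

We need a convention for the board: what follows is electronic energy at ωB97M-V/def2-TZVP on geometries from B3LYP-D3(BJ)/def2-SVP in the gas phase, with each barrier counted from the separated molecules, wherever nothing else is named. For the saddle point of this step, the calculation finds a 28.3 kcal/mol barrier in electronic energy above the separated molecules at ωB97M-V/def2-TZVP//B3LYP-D3(BJ)/def2-SVP in the gas phase.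

Now we go through the kinds of energy, one at a time. Zero-point energy comes in here, and we write a 25.5 kcal/mol barrier in electronic energy with zero-point energy above the separated molecules at ωB97M-V/def2-TZVP//B3LYP-D3(BJ)/def2-SVP in the gas phase. Enthalpy is the next entry on the board, as a 24.6 kcal/mol barrier in enthalpy above the separated molecules at ωB97M-V/def2-TZVP//B3LYP-D3(BJ)/def2-SVP in the gas phase. Free energy comes next, and the computed result is a 38.4 kcal/mol barrier in free energy (harmonic, 1 atm) above the separated molecules at ωB97M-V/def2-TZVP//B3LYP-D3(BJ)/def2-SVP in the gas phase. Then we turn to the low modes, and the board carries a 38.7 kcal/mol barrier in free energy (low modes after Grimme, 1 atm) above the separated molecules at ωB97M-V/def2-TZVP//B3LYP-D3(BJ)/def2-SVP in the gas phase.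

One choice remains among the kinds of energy. The standard state of a free energy for a dissolved species is the fixed reference concentration at which that species is counted. With that reference, we have a 36.5 kcal/mol barrier in free energy (harmonic, 1 M) above the separated molecules at ωB97M-V/def2-TZVP//B3LYP-D3(BJ)/def2-SVP in the gas phase. Our treatment of the low modes returns here, and the entry is a 36.8 kcal/mol barrier in free energy (low modes after Grimme, 1 M) above the separated molecules at ωB97M-V/def2-TZVP//B3LYP-D3(BJ)/def2-SVP in the gas phase.

From where do we count? All of these entries start from the separated molecules. The two partners also form a complex, and that minimum is a second zero. Moving the zero there, we write a 33.6 kcal/mol barrier in electronic energy above the complex of the two partners at ωB97M-V/def2-TZVP//B3LYP-D3(BJ)/def2-SVP in the gas phase. How far apart do the two zeros lie? Counted from the complex of the two partners the barrier in electronic energy at B3LYP-D3(BJ)/def2-SVP in the gas phase is 10.3 kcal/mol higher than counted from the separated molecules. The depth of the complex is no sharp number here: in a double-zeta basis close partners borrow each other's basis functions, and that lowers both the complex and the transition state by a few kcal/mol against the separated molecules. The same zero carries a 31.1 kcal/mol barrier in free energy (harmonic, 1 M) above the complex of the two partners at ωB97M-V/def2-TZVP//B3LYP-D3(BJ)/def2-SVP in the gas phase.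

Where does the step lead? The step has a reaction energy of -3.1 kcal/mol in electronic energy between the minima at the two ends of the path at ωB97M-V/def2-TZVP//B3LYP-D3(BJ)/def2-SVP in the gas phase. The geometry calculation finds a reaction energy of -2.0 kcal/mol in electronic energy between the minima at the two ends of the path at B3LYP-D3(BJ)/def2-SVP in the gas phase.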